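`O=[C:7]=[CH:5]Cl.Fc1cc(F)cc([CH:4]=[O:2])c1`

Reacting atoms as drawn, for future me: C5 carries a chlorine and a hydrogen and is doubly bonded to C7. C7 is the central carbon of the cumulated unit, with a doubly bonded oxygen of its own. C4 is an aldehyde carbon: it carries a hydrogen, is doubly bonded to O2, and is attached directly to an aromatic ring. That ring has two fluorines, each meta to the ring carbon that carries C4; the two ortho positions and the para position have hydrogens. The two molecules are chloroketene, `O=[C:7]=[CH:5]Cl`, and a difluorinated benzaldehyde, `Fc1cc(F)cc([CH:4]=[O:2])c1`.

Now the change itself. C5-C4 forms, joining the chlorine-bearing ketene carbon to the aldehyde carbon, and C7-O2 forms, joining the central ketene carbon to the aldehyde oxygen. C5-C7 drops to a single bond, and C4-O2 drops to a single bond. Neighbour count: C5 and C4 each go from three neighbours to four, and C7 goes from two to three.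

The product is `O=[C:7]1[C@@H:5](Cl)[C@@H:4](c2cc(F)cc(F)c2)[O:2]1`. Its ring has four members: three carbons and one oxygen. Going round it, O2 is bonded to C7 and C4, C4 to C5, and C5 to C7. The oxygen that came in on C7 stays outside the ring as a carbonyl oxygen. The chlorine and its hydrogen stay on C5, now a ring carbon next to the carbonyl carbon C7. The difluorophenyl group and the old aldehyde hydrogen stay on C4, now a ring carbon next to the ring oxygen O2. Chlorine and aryl group end up on neighbouring ring carbons, and the drawn product specifies the configuration at both C5 and C4.

40 reactions that we have computed ourselves make up a card of this reaction's class: each, as drawn, a [2+2] cycloaddition of a ketene with a carbonyl compound to a beta-lactone, each with a path that joins its two ends; all of them pair a monosubstituted ketene with an aromatic aldehyde. Energies are electronic energies at ωB97M-V/def2-TZVP//B3LYP-D3(BJ)/def2-SVP in the gas phase; a barrier counts from the separated molecules. The card's median barrier is 19.0 kcal/mol, and eight of ten of its barriers lie between 12.4 kcal/mol and 24.0 kcal/mol. The card's test on itself: each member is left out in turn and given the median of the others; the mean absolute error is 3.7 kcal/mol, and 30% of the estimates lie within two kcal/mol. Left out in its turn, this reaction is given 19.0 kcal/mol. Calculated, the barrier is 19.1 kcal/mol. This barrier lies inside the span in which eight of ten of the card's barriers lie. The estimate is 0.1 kcal/mol too low; this miss is smaller than the card's mean error, 3.7 kcal/mol. At the saddle point, C5-C4 measures 2.45 Å to 2.60 Å in eight of ten of the card's reactions, 2.55 Å by the card's estimate and 2.46 Å in the calculation; C7-O2 measures 1.62 Å to 1.78 Å in eight of ten of the card's reactions, 1.70 Å by the card's estimate and 1.72 Å in the calculation. By how far its bonds have changed, this is an early transition state.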